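The reaction as drawn for the trifluoromethoxy member is `C=C[N:4]=[N+:2]=[N-:3].FC(F)(F)OC[C:6]#[CH:5]>>C=C[n:4]1[n:2][n:3][c:6](COC(F)(F)F)[cH:5]1`. The azide `C=C[N:4]=[N+:2]=[N-:3]` carries a vinyl group on N4, and the alkyne `[CH:5]#[C:6]COC(F)(F)F` carries a hydrogen on C5 and a methylene group on C6. Two bonds form, N4-C5 and N3-C6. The product `C=C[n:4]1[cH:5][c:6](COC(F)(F)F)[n:3][n:2]1` has a five-membered triazole ring. The ethoxy member starts from the same azide and `[CH:5]#[C:6]COCC`, and it ends in `C=C[n:4]1[cH:5][c:6](COCC)[n:3][n:2]1`. The one change is the group on the ether oxygen of the arm: trifluoromethyl in one member, ethyl in the other. That group sits on no reacting atom and next to none, for the methylene carbon and the oxygen stand between it and C6.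

From the structures the forecaster reasoned that the three fluorines would pull electron density from the oxygen. It reasoned that the arm would then act as a mild inductive acceptor on C6. It expected a slightly electron-poorer alkyne to have a lower empty orbital and to be met a little more readily by the azide. The forecaster also expected the inductive effect to fade across the intervening sigma bonds. It concluded that the two barriers would come out about the same, with a slight edge to the trifluoromethoxy member.

What follows is electronic energy at ωB97M-V/def2-TZVP on geometries from B3LYP-D3(BJ)/def2-SVP in the gas phase, with each barrier counted from the separated molecules, wherever nothing else is named. The blind forecast that the two barriers would come out about the same does not hold: the barrier in electronic energy above the separated molecules at ωB97M-V/def2-TZVP//B3LYP-D3(BJ)/def2-SVP in the gas phase for the trifluoromethoxy member, 18.4 kcal/mol, is lower than that for the ethoxy member, 20.4 kcal/mol. On the size of the gap, the blind forecast of 0.5 kcal/mol for the gap between the two barriers in electronic energy above the separated molecules at ωB97M-V/def2-TZVP//B3LYP-D3(BJ)/def2-SVP in the gas phase came out 1.5 kcal/mol too small. In the calculation, the barrier in electronic energy above the separated molecules at ωB97M-V/def2-TZVP//B3LYP-D3(BJ)/def2-SVP in the gas phase of the ethoxy member lies 2.0 kcal/mol above that of the trifluoromethoxy member.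

The changed arm hangs on C6. The bond to ask about at the transition states is therefore the one formed at that carbon. N3-C6 at the transition state of the ethoxy member, 2.16 Å, is shorter than that bond at the transition state of the trifluoromethoxy member, 2.20 Å. The other new bond, N4-C5, closes at C5. Within the trifluoromethoxy member, N4-C5 at the transition state of the trifluoromethoxy member, 2.18 Å, and N3-C6, 2.20 Å, are about the same. Within the ethoxy member, N3-C6 at the transition state of the ethoxy member, 2.16 Å, is shorter than N4-C5, 2.21 Å.

Bond orders are Wiberg bond orders in the IAO basis, at B3LYP-D3(BJ)/def2-SVP. N4-C5 and N3-C6 are about equally far along at the transition state of the trifluoromethoxy member, and at the transition state of the ethoxy member, N3-C6 and N4-C5 are about equally far along. Set side by side, the two members are about the same in the N4-C5 distance, the share of its change in bond order that N4-C5 has made and the share of its change in bond order that N3-C6 has made, all at the transition state. Along the path, the transition state is early in both members. The end of the step comes next: the reaction energy in electronic energy between the separate, relaxed molecules of the two sides at ωB97M-V/def2-TZVP//B3LYP-D3(BJ)/def2-SVP in the gas phase for the trifluoromethoxy member, -74.7 kcal/mol, and that for the ethoxy member, -74.0 kcal/mol, are about the same. A final look goes to the barriers on the geometry's own footing: the barrier in electronic energy above the separated molecules at B3LYP-D3(BJ)/def2-SVP in the gas phase for the trifluoromethoxy member, 12.2 kcal/mol, is lower than that for the ethoxy member, 13.8 kcal/mol.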